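Task: follow the reaction `[N-:2]=[N+:1]=[O:6].COC[CH:8]=[CH2:9]>>COC[C@@H:8]1[O:6][N:1]=[N:2][CH2:9]1` along its path from the reactant end to the product end, and state the height of its barrier.

Two bonds have to be made, O6-C8 and N2-C9, and the drawing shows no atom leaving either molecule. In `[N-:2]=[N+:1]=[O:6]` the chain of three atoms runs N2, N1, O6, with the formal positive charge on the middle atom N1 and the formal negative charge on N2. In `[CH2:9]=[CH:8]COC` the double bond joins C8 and C9; C8 carries the methoxymethyl group, and C9 is a methylene end. O6, one end of the chain, has to bind C8, and N2, the other end, has to bind C9. C8-C9 drops to a single bond, and O6-N1 drops to a single bond. C8 and C9 stay joined, as do O6 and N1, and N1 and N2 remain linked by a double bond as drawn, so the old links all stay in the new ring and the two new bonds close it. The product `COC[C@H:8]1[CH2:9][N:2]=[N:1][O:6]1` has a ring of five atoms: O6, N1, N2, C9 and C8. C8 now bears four different groups, and the methoxymethyl group stays on it as a side chain.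

The step drawn here, read from left to right, is a 1,3-dipolar cycloaddition of nitrous oxide to an alkene.

Along the path the bonds change in one stage.

The structures give the bonds; the heights and distances along the path have to come from the calculation. Bond orders are Wiberg bond orders in the IAO basis. What follows is electronic energy at B3LYP-D3(BJ)/def2-SVP in the gas phase, with each barrier counted from the complex of the two partners, wherever nothing else is named.

Where does the transition state lie? The transition state lies at 46% of the stretch of the path in which the bonds change. The atoms to watch there are O6, C8, N2 and C9: 46% of the way along the stretch of the path in which the bonds change, the electronic energy at B3LYP-D3(BJ)/def2-SVP in the gas phase lies 26.2 kcal/mol above the complex of the two partners; O6-C8 measures 2.08 Å (bond order 0.33), N2-C9 measures 2.00 Å (0.45).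

How high is the barrier? The climb to the transition state comes out as a 26.2 kcal/mol barrier in electronic energy above the complex of the two partners at B3LYP-D3(BJ)/def2-SVP in the gas phase. Beside it stands a 30.4 kcal/mol barrier in electronic energy above the complex of the two partners at ωB97M-V/def2-TZVP//B3LYP-D3(BJ)/def2-SVP in the gas phase.

How far have the two forming bonds come at the transition state? Early or late is judged here by the bond orders: on average the two forming bonds have come 41% of their way at the transition state (early under 40%, late over 60%), which makes it central; the place on the way, in per cent of the stretch, is a second measure.

Then come O6-C8 and N2-C9 once more: 99% of the way along the stretch of the path in which the bonds change, the electronic energy at B3LYP-D3(BJ)/def2-SVP in the gas phase lies 0.3 kcal/mol above the complex of the two partners; O6-C8 measures 1.57 Å (bond order 0.84), N2-C9 measures 1.52 Å (0.96).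

The point at 99% of that stretch is not the path's end: its energy stands 4.5 kcal/mol above the minimum at the product end of the path. For the step as drawn, the calculation gives a reaction energy that comes to -4.2 kcal/mol in electronic energy between the minima at the two ends of the path at B3LYP-D3(BJ)/def2-SVP in the gas phase.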